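A: Here is the step: `FC(F)(F)[C@H:8]([CH2:3][CH:1]=[CH2:9])[CH:2]=[CH2:6]>>FC(F)(F)/[CH:8]=[CH:2]/[CH2:6][CH2:9][CH:1]=[CH2:3]`. On the left, C8 carries the trifluoromethyl group and one hydrogen, and it is the stereocentre as drawn.

B: What else hangs on C8?

A: Two arms: a vinyl group, C2 with its methylene end C6, and an allyl group, C3 and then C1 with its methylene end C9.

B: Read as a chain, the carbons run C6, C2, C8, C3, C1, C9, with a double bond at each end.

A: Yes, and the trifluoromethyl group hangs on C8, right beside C2 and C3 in that chain. C3 is a plain methylene.

B: Which bonds must change to reach the right side?

A: The two methylene ends meet: C9-C6 forms. C3-C8 breaks, in the middle of the chain.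

B: And the double bonds?

A: C1-C3 rises to a double bond, and C8-C2 rises to a double bond, drawn trans. C9-C1 drops to a single bond, and C2-C6 drops to a single bond.

B: Where does that leave the trifluoromethyl group?

A: On C8 still, now an alkene carbon, and C3 is the methylene end of a terminal alkene. The chain on the right runs C8, C2, C6, C9, C1, C3, with C6 and C9 as two methylene carbons in its middle.

B: That is one step with six bonds changing. What shape do the reacting atoms take at the transition state?

A: They form a ring of six atoms, a boat, made of C6, C2, C8, C3, C1 and C9.

B: How high is that saddle point?

A: Each number in a solvent rests on single points at the gas-phase geometries, in electronic energy at B3LYP-D3(BJ)/def2-SVP, and is set against the gas phase; the barrier is counted from the minimum at the reactant end of the path; up to 0.5 kcal/mol counts as about the same. The calculation finds a barrier of 38.7 kcal/mol in the gas phase.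

B: C8 keeps its trifluoromethyl group on both sides as drawn.

A: The conductor-like model lowers the barrier by 0.5 kcal/mol in acetonitrile and lowers it by 0.2 kcal/mol in toluene: both count as about the same as in the gas phase.

B: C6 and C9 are methylene carbons on both sides as drawn.

A: SMD lowers the barrier by 0.8 kcal/mol in acetonitrile and lowers it by 0.5 kcal/mol in toluene: the second counts as about the same as in the gas phase. For each solvent the two continuum models, the conductor-like one and SMD, give barriers within 0.5 kcal/mol of each other. The charges are IAO charges.

B: The labelled atoms are the six chain carbons C1, C2, C3, C6, C8 and C9 as drawn, where C9-C6 forms, C3-C8 breaks, C1-C3 and C8-C2 rise to double bonds, and C9-C1 and C2-C6 drop to single bonds.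

A: At the transition state the labelled atoms bear about as much charge, signs aside, as at the reactant end of the path. Of every 100 steps computed alike whose labelled atoms bear about as much charge, signs aside, at the transition state, acetonitrile in the conductor-like model lowers the barrier in 51, leaves it about the same in 33 and raises it in 16: this step is one of the 33 with about the same barrier; in SMD acetonitrile lowers this step's barrier. On the same geometries the more reliable ωB97M-V/def2-TZVP gives this step a gas-phase barrier of 45.9 kcal/mol.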